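`C[Si](C)(C)C[C:3]1=[CH:8][CH2:2][O:7][C:9](=O)[CH2:1]1`

The bonds at stake, C1-C9 and C2-O7, both lie in the ring on the left of `C[Si](C)(C)C[C:3]1=[CH:8][CH2:2][O:7][C:9](=O)[CH2:1]1>>C[Si](C)(C)C[C:3]([CH:8]=[CH2:2])=[CH2:1].O=[C:9]=[O:7]`. The step drawn here, read from left to right, is a retro-hetero-Diels-Alder loss of carbon dioxide from a 3,6-dihydro-2-pyranone to a diene. The reactant `C[Si](C)(C)C[C:3]1=[CH:8][CH2:2][O:7][C:9](=O)[CH2:1]1` is a six-membered ring of C1, C3, C8, C2, O7 and C9. C9 is the carbonyl carbon of the ring: it carries a doubly bonded oxygen outside the ring and is joined to O7 and to C1. C1 and C2 are methylene carbons, C1 lying between C3 and C9, C2 between C8 and O7. C3 and C8 share the ring's carbon-carbon double bond; C8 bears one hydrogen, and C3 bears a trimethylsilylmethyl group. C1-C9 breaks and C2-O7 breaks, and no new bond joins atoms that were apart. In the chain of C1, C3, C8 and C2, C1-C3 rises to a double bond, C8-C2 rises to a double bond, and C3-C8 drops to a single bond. That chain belongs to the diene `C=CC(=C)C[Si](C)(C)C`. In the other fragment, O7-C9 rises to a double bond, and C9 with its two oxygens is the carbon dioxide `O=C=O`. No structure was relaxed in a solvent model: each such model acts on the gas-phase geometries as they are; every barrier here is an electronic energy at B3LYP-D3(BJ)/def2-SVP; every barrier is taken from the reactant at its lowest located minimum. In the gas phase this step's barrier is 32.7 kcal/mol; in a conductor-like polarizable continuum model of toluene it is 30.7 kcal/mol, and the shift is -2.0 kcal/mol. Among the steps counted for the class, 493 in all, eight of ten shifts lie from -2.2 kcal/mol to -0.4 kcal/mol, around a median of -1.2 kcal/mol; this step belongs to those counted and lies within that span. If a further step of this class is in question, the class's rule gives that step's barrier in the conductor-like model of toluene as the one in the gas phase less 1.2 kcal/mol, in most cases within 1.0 kcal/mol, the farthest that the span runs from its median; no error of a continuum model is in that margin, only the spread of the shift; with 1.0 kcal/mol of margin on 1.2 kcal/mol, eight cases of ten share the sign of the shift, while its size runs from -2.2 kcal/mol to -0.4 kcal/mol. With this step's own numbers the rule reads 32.7 kcal/mol less 1.2 kcal/mol, or 31.5 kcal/mol; the calculation in the conductor-like model of toluene gives 30.7 kcal/mol; the gap, 0.8 kcal/mol, lies inside the margin; with nothing taken off the gap would be 2.0 kcal/mol.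

How often such an estimate holds was counted on some computed cases of the class; for further cases it may hold less often.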